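`Fc1cccc([C:7]([CH2:9][O:1][CH:8]=[CH2:4])=[CH2:6])c1>>Fc1cccc([C:7](=[CH2:9])[CH2:6][CH2:4][CH:8]=[O:1])c1`

`OC[C:7]([CH2:9][O:1][CH:8]=[CH2:4])=[CH2:6]>>OC[C:7](=[CH2:9])[CH2:6][CH2:4][CH:8]=[O:1]`

One class holds both reactions shown: taken from left to right as drawn, either one is a Claisen-type [3,3]-sigmatropic rearrangement of an allyl vinyl or allyl aryl ether, sulfide or amine.

The single change between the two structures is the group on C7: a 3-fluorophenyl group in the 3-fluorophenyl member, a hydroxymethyl group in the hydroxymethyl member. On the left-hand side of each reaction stands an ether. Its oxygen, O1, is bonded to C9, a methylene carbon on C7, and to C8 of a vinyl unit whose other carbon is C4; C7 also carries a double bond to the methylene end C6. On the right-hand side stands an aldehyde, with C8 as its carbonyl carbon and O1 as its oxygen. The right-hand side has the new bond C4-C6, and the bond O1-C9 is gone. C8-O1 and C9-C7 are single bonds on the left-hand side and double bonds on the right-hand side; C4-C8 and C7-C6 are double bonds on the left-hand side and single bonds on the right-hand side. On both sides the changed group is bonded directly to C7, an atom whose own bonds change, and C7 stands next to C6 and C9, which carry the formed and the broken bond. In the 3-fluorophenyl member the fluorine lies further off, on a ring carbon meta to the one bonded to C7. In the hydroxymethyl member the hydroxyl oxygen lies further off, on the carbon bonded to C7.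

Right-hand side less left-hand side, taken between the reactant and the product, each at its lowest located minimum: that is either member's reaction energy; lower means more negative or less positive, and a lower member is named only where the two differ by more than 1.0 kcal/mol; reactants and products keep the structures optimised at B3LYP-D3(BJ)/def2-SVP, where their harmonic frequencies are computed as well; the reaction energies compared come from the single level B3LYP-D3(BJ)/def2-SVP, for the gas phase; a molecule's zero-point-corrected energy takes in, beside the electronic energy, the energy that its harmonic vibrations keep at absolute zero. Taken in electronic energy, the reaction energy is -17.8 kcal/mol in the 3-fluorophenyl member's case and -20.1 kcal/mol in the hydroxymethyl member's; the difference comes to 2.3 kcal/mol, and the lower value belongs to the hydroxymethyl member. For the reaction energy in the zero-point-corrected energy the calculation returns -18.2 kcal/mol for the 3-fluorophenyl member and -20.2 kcal/mol for the hydroxymethyl member: a difference of 2.0 kcal/mol, and the hydroxymethyl member lies lower. On paper, the hydroxymethyl member's reaction forwards and the 3-fluorophenyl member's backwards add up to an exchange, whose energy is the hydroxymethyl member's reaction energy less the 3-fluorophenyl member's. The shifts from electronic energy to the zero-point-corrected energy are -0.4 kcal/mol (the 3-fluorophenyl member) and -0.1 kcal/mol (the hydroxymethyl member); that takes the difference from -2.3 kcal/mol to -2.0 kcal/mol: a change of 0.3 kcal/mol. For 1,477 pairs from 1,515 reactions of the class, 0.2 kcal/mol is the median size of a difference's change, 0.4 kcal/mol that of a reaction energy's shift; in eight pairs out of ten the change is 0.4 kcal/mol or less; of 1,083 pairs with a lower member in electronic energy, that member is still the lower in the zero-point-corrected energy in 1,047, the other one in none, and the call is too close in 36; that count includes this pair. On a further pair from this class, the difference in the zero-point-corrected energy can be put equal to the one in electronic energy, a rule that is off by 0.4 kcal/mol or less eight times out of ten; of the 1,083 ranked pairs the ranking survives in 1,047; the 0.2 kcal/mol of a difference compares with 0.4 kcal/mol for a reaction energy on its own: at least double; the 0.4 kcal/mol reflects how the differences scatter, not how accurate the harmonic treatment is. Held against that rule, this pair's difference changes by 0.3 kcal/mol, within the rule's 0.4 kcal/mol; the hydroxymethyl member stays the lower member, in electronic energy and in the zero-point-corrected energy.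

How often such an estimate holds was counted on some computed cases of the class; for further cases it may hold less often.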